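Start with the groups, as drawn in `C[C:7]1=[C:1](C(F)(F)F)[CH2:3][C:6](=[O:2])[CH2:8]1>>C[C:7]([C:1](C(F)(F)F)=[CH2:3])=[CH2:8].[C-:6]#[O+:2]`. The left side is one ring of five carbons, running C7, C1, C3, C6, C8 and back to C7. C7 carries a methyl group. C1 carries a trifluoromethyl group. C7 and C1 are joined by the ring's carbon-carbon double bond, so both substituted ring atoms are alkene carbons. C3 and C8 are methylene carbons, each with two hydrogens and no other group. C3 is bonded to C1, the carbon with the trifluoromethyl group, and C8 is bonded to C7, the carbon with the methyl group. C6 lies between the two methylene carbons and bears O2 as a carbonyl oxygen, drawn with a double bond. Note for later: the two sides of the ring differ only in those two groups, and neither group sits directly on C3, C6 or C8.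

The step drawn here, read from left to right, is a cheletropic loss of carbon monoxide from a cyclic ketone to a diene.

Now the bookkeeping, atom by atom. Two bonds break: C3-C6 and C8-C6, the two ring bonds at the carbonyl carbon. C6 leaves the ring with O2 and nothing else, as `[C-:6]#[O+:2]`, drawn with a triple bond between C6 and O2, a formal minus charge on C6 and a formal plus charge on O2. What remains is an open chain of four former ring carbons, C3, C1, C7 and C8, which is the diene `[CH2:8]=[C:7](C)[C:1](=[CH2:3])C(F)(F)F`. C3-C1 rises to a double bond. C7-C8 rises to a double bond. C1-C7 drops to a single bond. Every bond that gains order joins two atoms already bonded in the ketone, so no new bond between separate atoms forms anywhere in this step. The ring is gone on the right side, and one molecule has become two. The methyl group stays on C7 and the trifluoromethyl group stays on C1, so in the diene both groups are on the two inner carbons, while C3 and C8 are the two methylene ends. The fluorine atoms and the carbons of both groups take part in none of the bonds that change.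

Energies are electronic, at B3LYP-D3(BJ)/def2-SVP in the gas phase, counted from the minimum at the reactant end of the path; how far a bond has come means the share made of its change in Wiberg bond order between the path's two ends. The step has a barrier of 55.1 kcal/mol and a reaction energy of +30.6 kcal/mol. The saddle point has C3-C6 at 2.08 Å (bond order 0.43) and C8-C6 at 2.16 Å (bond order 0.38). There the two breaking bonds have come 58% of their way on the mean; in its class, 333 steps computed alike, the median is 58% and eight of ten lie between 56% and 60%: this step lies inside that span. Of these steps the half with a reaction energy of +28.4 kcal/mol or under has its saddle points at a median of 57%, the other half at 58%: within a point of each other: in this class the two halves do not part; this step is of the more uphill half. Three classes, computed alike and ordered by their median reaction energies, each with that median and, behind it, the median of how far the bonds have come at its saddle points: 166 steps of the kind an intramolecular Diels-Alder reaction: -36.3 kcal/mol, 35%; 43 steps of the kind a retro-Diels-Alder loss of an alkene from a bicyclooctadiene to an arene: -10.3 kcal/mol, 50%; this step's own class, 333 steps: +28.4 kcal/mol, 58%. Within 2 points of the median of this step's class: there lie eight of ten or more of its steps, and so much a next step of the class has to allow for. This step's reaction energy is better taken from ωB97M-V/def2-TZVP, which on the same geometries gives +25.7 kcal/mol. At ωB97M-V/def2-TZVP the median reaction energy for this step's class would be about +24 kcal/mol in place of +28.4 kcal/mol.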